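`C[C:1]#[N+:6][S-:4].FC(F)(F)Oc1ccc([C:2]#[N:5])cc1>>C[c:1]1[n:6][s:4][c:2](-c2ccc(OC(F)(F)F)cc2)[n:5]1`

`[CH:1]#[N+:6][S-:4].FC(F)(F)Oc1ccc([C:2]#[N:5])cc1>>FC(F)(F)Oc1ccc(-[c:2]2[s:4][n:6][cH:1][n:5]2)cc1`

Taken from left to right as drawn, each of the two reactions is a 1,3-dipolar cycloaddition of a nitrile sulfide to a cyano group.

The single change between the two reactions is the group on C1: the methyl member has a methyl group there, the hydrogen member a hydrogen atom. On the left-hand side of each stands a nitrile sulfide, a chain of the three atoms C1, N6 and S4, with a triple bond C1-N6, a formal positive charge on N6 and a formal negative charge on S4. Beside it stands the other reactant, the same in both members: a benzene ring that bears the cyano group, C2 triple-bonded to N5, and, para to it, a trifluoromethoxy group. On the right-hand side stands one molecule with a five-membered ring, which reads C1, N6, S4, C2, N5 going round; the benzene ring is attached to it at C2. The right-hand side has two bonds that the left-hand side lacks: C1-N5 and S4-C2 form. No bond breaks. The triple bonds C1-N6 and N5-C2 are gone as triple bonds, each of them now a bond of the ring, and the formal charges on N6 and S4 are gone as well. The group that varies sits directly on an atom whose bonds change, on both sides: on the left-hand side on C1 at the end of the chain, on the right-hand side on C1 of the ring, between N5 and N6.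

Lower means further towards the negative; at 1.0 kcal/mol or less apart, two reaction energies are too close to call; the same structures, those optimised in the gas phase, are used in both media; the level B3LYP-D3(BJ)/def2-SVP and electronic energy are common to the four reaction energies; one definition serves both members: right-hand side less left-hand side, taken between the separate, relaxed molecules of the two sides.

For the reaction energy in the gas phase the calculation returns -53.8 kcal/mol for the methyl member and -56.9 kcal/mol for the hydrogen member, so that the hydrogen member lies 3.1 kcal/mol lower.

The methyl member's reaction energy in a conductor-like polarizable continuum model of acetonitrile amounts to -46.3 kcal/mol, the hydrogen member's to -51.1 kcal/mol: the hydrogen member is lower in reaction energy by 4.8 kcal/mol.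

Subtracting the methyl member's reaction energy from the hydrogen member's gives the energy of a formal exchange: the hydrogen member's reaction forwards, the methyl member's backwards.

On going from the gas phase to the conductor-like model of acetonitrile the reaction energy of the methyl member shifts by +7.5 kcal/mol, the one of the hydrogen member by +5.8 kcal/mol; the difference reads -3.1 kcal/mol in the gas phase and -4.8 kcal/mol in the conductor-like model of acetonitrile and so changes by 1.7 kcal/mol.

From 30 reactions of this class 40 pairs were formed and counted: a reaction energy shifts by 4.6 kcal/mol in the median, a difference by 1.5 kcal/mol (sizes only); eight in ten differences change by 3.1 kcal/mol at most; ranking is possible in the gas phase for 32 pairs: in the conductor-like model of acetonitrile the ranking comes out the same in 29, opposite in none, too close to call in 3; the pairs counted for the class include this pair.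

Looking ahead to the next pair of this class, no correction is applied: the difference in the gas phase is taken over in the conductor-like model of acetonitrile, and eight times out of ten that misses by 3.1 kcal/mol or less; the lower member stays the lower in 29 of 32 pairs that can be ranked; one reaction energy alone shifts by 4.6 kcal/mol in the median, at least double the 1.5 kcal/mol of a difference; agreement between the two settings is counted; the accuracy of the continuum model is a separate matter.

This pair's own difference changes by 1.7 kcal/mol between the two settings, within the rule's 3.1 kcal/mol; the hydrogen member stays the lower member, in the gas phase and in the conductor-like model of acetonitrile.

How often such an estimate holds was counted on some computed cases of the class; for further cases it may hold less often.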